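In `Clc1ccc(/[CH:5]=[S+:8]/[O-:9])cc1.N#CC[C:2]#[CH:1]>>N#CC[C:2]1=[CH:1][C@H:5](c2ccc(Cl)cc2)[S:8][O:9]1`, C5 carries one hydrogen and a para-chlorophenyl group and is doubly bonded to S8; S8 carries O9, with a formal positive charge on S8 and a formal negative charge on O9. In the alkyne, C1 is the terminal carbon of the triple bond and bears a hydrogen, while C2 bears a methylene group that ends in the cyano group. As drawn, from left to right, this step is a 1,3-dipolar cycloaddition of a sulfine (a thiocarbonyl oxide) to an alkyne. Two bonds form: C5-C1 between the two carbon ends, and O9-C2 between the oxygen and the substituted alkyne carbon. In the drawn product, C5-S8 drops to a single bond and C1-C2 drops to a double bond. The drawn product has a ring of five atoms, C5, C1, C2, O9 and S8, and the side chain with the cyano group stands on C2, next to O9. At the saddle point the reacting atoms form a ring of five atoms. The saddle point and the minima on both sides were optimised at B3LYP-D3(BJ)/def2-SVP, and each further level named below is a single point on those geometries. How high is the barrier of this step? How large is the reaction energy, and how far do both numbers differ from one level to the next? The level is B3LYP-D3(BJ)/def2-SVP in the gas phase and the energies are given in electronic energy, unless something else is named; a barrier is counted from the separated molecules. For the level of the optimisation, the calculation gives a barrier in electronic energy above the separated molecules at B3LYP-D3(BJ)/def2-SVP in the gas phase that comes to 7.1 kcal/mol. The step as drawn has a reaction energy of -65.6 kcal/mol in electronic energy between the separate, relaxed molecules of the two sides at B3LYP-D3(BJ)/def2-SVP in the gas phase. The first single point retains the same functional and takes a different basis set. It yields a barrier in electronic energy above the separated molecules at B3LYP-D3(BJ)/def2-TZVP//B3LYP-D3(BJ)/def2-SVP in the gas phase that comes to 14.4 kcal/mol. With it comes a reaction energy of -47.9 kcal/mol in electronic energy between the separate, relaxed molecules of the two sides at B3LYP-D3(BJ)/def2-TZVP//B3LYP-D3(BJ)/def2-SVP in the gas phase. Set against B3LYP-D3(BJ)/def2-SVP, B3LYP-D3(BJ)/def2-TZVP//B3LYP-D3(BJ)/def2-SVP raises the barrier, counted from the separated molecules, by 7.3 kcal/mol, both in electronic energy in the gas phase. The next two levels share a second functional, each with its own basis set. First comes a barrier in electronic energy above the separated molecules at M06-2X/6-31G(d)//B3LYP-D3(BJ)/def2-SVP in the gas phase that comes to 9.9 kcal/mol. The two sides of the step then show a reaction energy of -70.5 kcal/mol in electronic energy between the separate, relaxed molecules of the two sides at M06-2X/6-31G(d)//B3LYP-D3(BJ)/def2-SVP in the gas phase. Set against B3LYP-D3(BJ)/def2-SVP, M06-2X/6-31G(d)//B3LYP-D3(BJ)/def2-SVP raises the barrier, counted from the separated molecules, by 2.7 kcal/mol, both in electronic energy in the gas phase. The other level of the pair yields a barrier in electronic energy above the separated molecules at M06-2X/def2-TZVP//B3LYP-D3(BJ)/def2-SVP in the gas phase that comes to 17.1 kcal/mol. Its two sides show a reaction energy of -54.8 kcal/mol in electronic energy between the separate, relaxed molecules of the two sides at M06-2X/def2-TZVP//B3LYP-D3(BJ)/def2-SVP in the gas phase. Set against B3LYP-D3(BJ)/def2-SVP, M06-2X/def2-TZVP//B3LYP-D3(BJ)/def2-SVP raises the barrier, counted from the separated molecules, by 10.0 kcal/mol, both in electronic energy in the gas phase. The last level brings a third functional. It yields a barrier in electronic energy above the separated molecules at PBE0-D3(BJ)/def2-TZVP//B3LYP-D3(BJ)/def2-SVP in the gas phase that comes to 13.0 kcal/mol. For the two sides it gives a reaction energy of -56.9 kcal/mol in electronic energy between the separate, relaxed molecules of the two sides at PBE0-D3(BJ)/def2-TZVP//B3LYP-D3(BJ)/def2-SVP in the gas phase. Set against B3LYP-D3(BJ)/def2-SVP, PBE0-D3(BJ)/def2-TZVP//B3LYP-D3(BJ)/def2-SVP raises the barrier, counted from the separated molecules, by 5.9 kcal/mol, both in electronic energy in the gas phase.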